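`Clc1cccc(-c2ccccc2[C:2]2=[CH:9][C:5](=[O:1])[C:10](=[O:4])[O:3]2)c1`

The bonds that have to be broken are O3-C10 and C10-C5, both at C10, in the step drawn as `Clc1cccc(-c2ccccc2[C:2]2=[CH:9][C:5](=[O:1])[C:10](=[O:4])[O:3]2)c1>>Clc1cccc(-c2ccccc2[C:2]([CH:9]=[C:5]=[O:1])=[O:3])c1.[C-:10]#[O+:4]`. As drawn, from left to right, this step is a loss of carbon monoxide from a furan-2,3-dione to an alpha-oxoketene. One molecule goes in and two come out. The reactant `[O:1]=[C:5]1[CH:9]=[C:2](c2ccccc2-c2cccc(Cl)c2)[O:3][C:10]1=[O:4]` is built around a five-membered ring with one oxygen in it. Walking round that ring from the oxygen gives O3, C2, C9, C5 and C10, and then O3 again. C5 carries O1 and C10 carries O4, each as a carbonyl oxygen, so the two carbonyl carbons stand side by side in the ring, joined by C10-C5. C10 is also the ring carbon bonded to O3, which leaves it tied to the rest of the molecule by just those two bonds. Nothing has to be made between atoms that start apart: what changes elsewhere is the order of bonds already there.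

Once C10 and O4 have left as `[C-:10]#[O+:4]`, the ring is open, and C2, C9 and C5 remain as a chain in `[O:1]=[C:5]=[CH:9][C:2](=[O:3])c1ccccc1-c1cccc(Cl)c1`. O3-C2 rises to a double bond, which turns C2 into a ketone carbon. C9-C2 drops to a single bond. C5-C9 rises to a double bond, which gives the ketene unit, with O1 still on C5. The double bond C10-O4 of the reactant ends as the triple bond of the small molecule.

Now the groups at these atoms. C2 bears the one substituent on the ring, an aryl group joined to it by a single bond, and that group stays on C2 in the product, on the ketone carbon. The ring carbon next to this link carries a second benzene ring, and the second ring has a chlorine atom meta to the bond between the two rings. C9 bears a single hydrogen. C5 and C10 bear nothing beyond their oxygens. All the bond changes lie among the five ring atoms and the two carbonyl oxygens.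

Counted from the minimum at the reactant end of the path, the energies are electronic, at B3LYP-D3(BJ)/def2-SVP in the gas phase; how far a bond has come is measured by the share made of its change in Wiberg bond order from end to end of the path. 27.9 kcal/mol is the barrier, +17.2 kcal/mol the reaction energy. The saddle point in numbers: O3-C10 2.07 Å (bond order 0.25) and C10-C5 2.07 Å (bond order 0.36). At the saddle point the two breaking bonds have come 67% of their way on the mean; its class, 294 steps computed alike, has a median of 68%, with eight of ten from 66% to 73%: this step lies at the lower edge of that span, within a point of its end. Cut in two at their median reaction energy, +19.0 kcal/mol, these steps part so: the less uphill half has its saddle points at a median of 67%, the other half at 72%: in this class the bonds have come less far at the saddle points of the less uphill steps; this step is of the less uphill half. Beside two other classes computed alike, from the most downhill on, each with its median reaction energy and the median of how far the bonds have come at its saddle points: 120 steps of the kind a 1,3-dipolar cycloaddition of a nitrile oxide to an alkyne: -76.2 kcal/mol, 18%; 32 steps of the kind a cycloreversion of a primary ozonide to a carbonyl oxide and a carbonyl compound: -10.1 kcal/mol, 54%; this step's own class, 294 steps: +19.0 kcal/mol, 68%. In 80 of every 100 steps of this step's class the bond that stands in O3-C10's place is further along at the saddle point than the one in C10-C5's, in 0 the other way round; in 20 the two are level or no call can be made; in this step O3-C10 is the further along. Eight of ten or more of the steps of this step's class keep within 5 points of its median; allow for as much on a next step of the class; less far the less uphill that next step is.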